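Here is the step on the board: `Fc1cccc([C@@H:6]2[CH:2]=[CH:1][O:9]2)c1>>Fc1cccc(/[CH:6]=[CH:2]\[CH:1]=[O:9])c1`. One bond has to break, O9-C6, and no new connection appears between atoms that were apart. Three other bonds change their order. O9-C1 rises to a double bond. C2-C6 rises to a double bond. C1-C2 drops to a single bond. As drawn, from left to right, this step is a four-electron ring opening of a 2H-oxete.

What stands around those atoms? The reactant holds a four-membered ring with one oxygen in it. C6 bears a hydrogen and a phenyl ring with fluorine at the meta position, while C1 and C2 carry one hydrogen each. None of the bonds of the phenyl ring is on our list. The product is an open chain, with an aldehyde at C1 and a carbon-carbon double bond between C2 and C6.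

So what should you ask? How far does O9-C6 stretch on the way to the saddle point? Which of the three other bonds has changed, and by how much? Does the oxygen take up electrons as it parts from C6?

Take the distance. The path starts with O9-C6 measuring 1.47 Å at the reactant end of the path and reaches O9-C6 measuring 2.07 Å at the transition state. How much of that bond is left there? Note that bond orders are Wiberg bond orders in the IAO basis and charges are IAO charges, at B3LYP-D3(BJ)/def2-SVP. The transition state carries a bond order of 0.44 for O9-C6 at the transition state, and O9-C6 has covered 56% of the way to its product bond order. And the other three? The saddle point also carries a bond order of 1.38 for O9-C1, a bond order of 1.20 for C2-C6 and a bond order of 1.52 for C1-C2.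

What about the charge on the oxygen? The calculation places -0.37 e on O9 at the reactant end of the path and -0.44 e on O9 at the transition state. And the carbon at the other end of the breaking bond? C6 holds 0.11 e on C6 at the reactant end of the path and 0.10 e on C6 at the transition state.

Is this structure a genuine saddle point? The optimised geometry has a single imaginary frequency of 730i cm-1. Where does it lie between reactant and product? The transition state is central, and the path has a single stage.

Now you can turn to the energies. For all that comes next, the level is ωB97M-V/def2-TZVP//B3LYP-D3(BJ)/def2-SVP in the gas phase and the energies are given in free energy (harmonic, 1 atm), unless something else is named; a barrier is counted from the reactant at its lowest located minimum. How high is the climb? The calculation gives a barrier of 28.6 kcal/mol in free energy (harmonic, 1 atm) above the reactant at its lowest located minimum at ωB97M-V/def2-TZVP//B3LYP-D3(BJ)/def2-SVP in the gas phase. And where does the step end? It ends with a -21.8 kcal/mol reaction energy in free energy (harmonic, 1 atm) between the separate, relaxed molecules of the two sides at ωB97M-V/def2-TZVP//B3LYP-D3(BJ)/def2-SVP in the gas phase.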